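`COC(=O)C[N+:5]([B-:4](Cl)(Cl)[CH2:8][CH:9]=[CH2:3])=[CH2:2]`

Start with the ring of six atoms in which the bonds change, C2, N5, B4, C8, C9 and C3, and read them off the reaction as drawn: `COC(=O)C[N+:5]([B-:4](Cl)(Cl)[CH2:8][CH:9]=[CH2:3])=[CH2:2]>>COC(=O)C[N:5]([B:4](Cl)Cl)[CH2:2][CH2:3][CH:9]=[CH2:8]`.

As drawn, from left to right, this step is a transfer of the allyl group from boron to the imine carbon within the adduct of an allylborane with an imine, over a ring of six, giving an aminoborane.

What do you have on the left? One molecule, with a formal plus charge on N5 and a formal minus charge on B4. C2 is a methylene end, joined to N5 by a double bond. B4 holds the allyl group through C8; along that group, C8 is a methylene carbon, C9 is its neighbour with one hydrogen, and C3 is the methylene end, joined to C9 by a double bond. What else sits at the reacting atoms? B4 bears two chlorine atoms, and N5 bears a methylene group carrying a methyl ester.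

And on the right? Again one molecule, now with no formal charges anywhere. Which bond is new? C3-C2 forms, and it joins the two methylene ends of the left-hand structure. Which bond is gone? C8-B4 breaks, and boron is left with three bonds. Now look at the drawn double bonds. N5-C2 drops to a single bond, C3-C9 drops to a single bond, and C9-C8 rises to a double bond. On the product side, N5 carries a chain of four carbons in the order C2, C3, C9, C8, and C8 is its methylene end.

In this class one molecule becomes another; the geometries, the harmonic frequencies and the energies all come from one level, B3LYP-D3(BJ)/def2-SVP in the gas phase; both reaction energies are taken between the reactant and the product, each at its lowest located minimum, the reactant side's energy being taken off the product side's; 298.15 K, every species an ideal gas at 1 atm; the entropy term means minus the temperature times the entropy of the product side less that of the reactant side, so lost entropy shows as a plus.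

The correction of this step is +2.3 kcal/mol: its reaction energy is -24.5 kcal/mol in electronic energy and -22.2 kcal/mol in free energy.

The number of molecules stays the same, so translation and nearly all rotation carry over: the entropy term alone comes to +1.0 kcal/mol; beside the entropy term stands +1.3 kcal/mol of zero-point energy and thermal enthalpy.

Whatever the class, over 17,607 computed steps in which one molecule becomes another, the largest with 26 non-hydrogen atoms, the median of the corrections is +0.1 kcal/mol and four in five fall between -1.6 kcal/mol and +3.1 kcal/mol; without a class to go by, the rule by the count of molecules gives the estimate: the electronic reaction energy itself, with a margin of 3.0 kcal/mol.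

Within the class, over 192 counted steps, the correction has its median at +1.5 kcal/mol; +0.5 kcal/mol to +2.6 kcal/mol holds four of five; the step told here stands inside that range.

On a further step of the class the estimate of the reaction energy in free energy is its electronic reaction energy plus 1.5 kcal/mol, with a margin of 1.1 kcal/mol (how far that range reaches from its median: at least four in five of the counted steps stay within that margin); it is the correction's spread that the margin measures: how accurate the reaction energy is at this level is another matter; this class's margin exceeds half of its median correction (1.1 kcal/mol against 1.5 kcal/mol): four in five counted steps are corrected the same way, by anything from +0.5 kcal/mol to +2.6 kcal/mol, so the class's rule gives the sign rather than the amount.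

Worked on this step, the rule by the count of molecules keeps -24.5 kcal/mol; the calculation has -22.2 kcal/mol; the two lie 2.3 kcal/mol apart, inside the count's margin of 3.0 kcal/mol.

With the class's median instead, -24.5 kcal/mol plus 1.5 kcal/mol makes -23.0 kcal/mol, 0.8 kcal/mol away from the computed -22.2 kcal/mol, inside the class's margin of 1.1 kcal/mol; on this step the class's rule is the closer of the two.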